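Which bonds change between which atoms when this open chain closes to a ring, and what barrier does the step have? In `COC(=O)C[C:9]([C:3](C)=[CH2:6])=[N+:8]=[N-:1]>>COC(=O)C[C:9]1=[C:3](C)[CH2:6][N:1]=[N:8]1`, the diazo carbon C9 bears a methylene group that leads on to the methyl ester group, and it is joined through N8 to the terminal nitrogen N1; next to it stands C3, which bears a methyl group and a double bond to the methylene end C6. As drawn, from left to right, this step is a 1,5-electrocyclisation of a vinyldiazo compound to a 3H-pyrazole. In the reactant, N8 carries the formal positive charge and N1 the formal negative charge. The five-atom chain from C6 to N1 closes at its two ends: C6-N1 forms as the one new bond. C6-C3 drops to a single bond, and C3-C9 rises to a double bond. The link from C9 to N8, drawn double in the reactant, is drawn single in the product. The product is neutral and holds a five-membered ring of C9, C3, C6, N1 and N8, in which C6 now bears N1 and the ring double bond carries the ester side chain and the methyl group. The geometries come from B3LYP-D3(BJ)/def2-SVP; the barriers, electronic energies in the gas phase, count from the reactant at its lowest located minimum. This step's barrier reads 24.8 kcal/mol at B3LYP-D3(BJ)/def2-SVP and 25.4 kcal/mol at ωB97M-V/def2-TZVP, a move by +0.6 kcal/mol. The 65 steps of its class computed alike show +0.7 kcal/mol in the median for that change, eight of ten between -0.4 kcal/mol and +1.1 kcal/mol: this step lies inside that span. Here the allowance outweighs the class's median move, +0.7 kcal/mol; for a next step computed alike expect the barrier at ωB97M-V/def2-TZVP within 1.1 kcal/mol of its barrier at B3LYP-D3(BJ)/def2-SVP plus the class's median: in the class itself that held for eight of ten or more of the steps. Taken as it is, this step's barrier at B3LYP-D3(BJ)/def2-SVP misses the one at ωB97M-V/def2-TZVP by 0.6 kcal/mol; the class's median added gives a sum of 25.5 kcal/mol, 0.1 kcal/mol away: within the allowance. The 65 steps counted do not include this step.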